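What bonds change in `C[C:9]1=[CH:10][CH2:11][C:5](c2cccc(F)c2)=[CH:1][CH2:6]1>>C[c:9]1[cH:10][cH:11][c:5](-c2cccc(F)c2)[cH:1][cH:6]1.[H][H]`, and how large is the barrier of this step?

As drawn, from left to right, this step is a loss of dihydrogen from a cyclohexa-1,4-diene to an arene.

The bond to be made is H11-H6, and the two bonds to be broken are H11-C11 and C6-H6. H11 and H6 start on different ring carbons and end in one molecule of dihydrogen. The reactant is a six-membered carbon ring that runs C9, C10, C11, C5, C1, C6 and back to C9. Its two double bonds are C10-C9 and C1-C5. Its two methylene carbons are C11 and C6, which face each other across the ring: C11 carries H11 and a second hydrogen, and C6 carries H6 and a second hydrogen. C11 is bonded to C10 and C5, and C6 is bonded to C1 and C9. C9 carries a methyl group. C5, across the ring from C9, carries a fluorophenyl group whose fluorine is meta to the bond that joins the two rings. C10 and C1 each carry one hydrogen, and C11 and C6 carry no group other than hydrogen.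

Four ring bonds gain double-bond character: C11-C10, C11-C5, C9-C6 and C6-C1. C10-C9 and C1-C5, the drawn double bonds of the reactant, become ring bonds of the arene. The new feature of the product is that arene ring, in which C11 and C6 each bear one hydrogen. The product is a biaryl that keeps the methyl group on C9 and the fluorophenyl group on C5, and dihydrogen is the second product.

Both barriers count from the reactant at its lowest located minimum, at B3LYP-D3(BJ)/def2-SVP in the gas phase, with geometries and harmonic frequencies of that level; in this class one molecule passes through the saddle point.

Zero-point energy is what a molecule's vibrations keep at absolute zero; a barrier takes in its change from starting point to saddle point.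

In electronic energy 46.5 kcal/mol, with zero-point energy 41.8 kcal/mol: this reaction's correction comes to -4.7 kcal/mol.

In the 74 reactions counted for this class the median correction is -4.6 kcal/mol, four in five from -5.0 kcal/mol to -4.4 kcal/mol.

Among these reactions a correction of -4.6 kcal/mol brought the electronic barrier to the one with zero-point energy, within a margin of 0.4 kcal/mol, in at least four cases in five.

Here: 46.5 kcal/mol less 4.6 kcal/mol leaves 41.9 kcal/mol, against 41.8 kcal/mol computed: 0.1 kcal/mol apart, inside the margin.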